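How far along its path does the saddle point of the step `CC(=O)[C:1](C)=[N+:6]=[N-:4].CN(C)C(=O)[C:3]#[N:8]>>CC(=O)[C@:1]1(C)[N:6]=[N:4][N:8]=[C:3]1C(=O)N(C)C` lie, and where does that place stand among the steps of its class?

Two bonds have to be made, C1-C3 and N4-N8, and no bond has to be broken outright. C1-N6 drops to a single bond, and C3-N8 goes from a triple bond to a double bond as drawn. N6-N4 is drawn as a double bond on each side of the arrow. The step drawn here, read from left to right, is a 1,3-dipolar cycloaddition of a diazo compound to a nitrile.

The diazo compound is `CC(=O)[C:1](C)=[N+:6]=[N-:4]`. Its carbon C1 is bonded to N6, and N6 is bonded to N4; N6 carries a formal positive charge and N4 a formal negative charge. C1 bears two groups, a methyl group and an acetyl group, and no hydrogen. The carbonyl carbon of the acetyl group is a direct neighbour of C1.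

The nitrile is `CN(C)C(=O)[C:3]#[N:8]`. Its carbon C3 is triple-bonded to N8, and N8 bears no substituent. C3 bears one group, the dimethylamide group, attached through its carbonyl carbon; the amide nitrogen with its two methyl groups lies beyond that carbonyl carbon.

The pairing of the atoms can be read off the labels: carbon C1 joins carbon C3, and the terminal nitrogen N4 joins the nitrile nitrogen N8. N6 takes no new partner and stays between C1 and N4.

The product is `CC(=O)[C@:1]1(C)[N:6]=[N:4][N:8]=[C:3]1C(=O)N(C)C`, and it holds every atom of the two reactants. Its ring has five members, three nitrogens and two carbons, in the sequence C1, N6, N4, N8, C3. In that ring N6-N4 and C3-N8 are drawn as double bonds, and C1-C3, C1-N6 and N4-N8 as single bonds. The formal charges of the diazo unit are gone. C1 now has four single bonds, to the methyl group, to the acetyl group, to N6 and to C3, and it is drawn as a stereocentre. C3 keeps the dimethylamide group.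

The ring of the reacting atoms at the saddle point has five atoms: C1, C3, N8, N4 and N6.

How far a bond has come means the share that it has made of its change in Wiberg bond order between the path's two ends; energies are electronic, at B3LYP-D3(BJ)/def2-SVP, in the gas phase, counted from the complex of the two partners. The step has a barrier of 27.3 kcal/mol and a reaction energy of +5.9 kcal/mol. The saddle point has C1-C3 at 1.96 Å (bond order 0.45) and N4-N8 at 2.20 Å (bond order 0.33). At the saddle point the two forming bonds have come 39% of their way on the mean; its class, 53 steps computed alike, has a median of 33%, with eight of ten from 28% to 37%: this step lies over the upper end of that span. Up to a reaction energy of -10.0 kcal/mol, their median, these steps make up the more downhill half, with saddle points at a median of 31%; the other half at 36%: in this class the bonds have come less far at the saddle points of the more downhill steps; this step is of the less downhill half. Three classes computed alike, in the order of their median reaction energies, each with that median and with the median of how far the bonds have come at its saddle points: a Diels-Alder reaction, 3,898 steps: -35.0 kcal/mol, 35%; a 1,3-dipolar cycloaddition of a diazo compound to an alkene, 675 steps: -23.3 kcal/mol, 34%; this step's class, 53 steps: -10.0 kcal/mol, 33%. In 55 of every 100 steps of this step's class the bond that stands in C1-C3's place is further along at the saddle point than the one in N4-N8's, in 0 the other way round; in 45 the two are level or no call can be made; for this step no call can be made. Within 5 points of the median of this step's class: there lie eight of ten or more of its steps, and so much a next step of the class has to allow for; less far the more downhill that next step is. With the geometries unchanged, a better level, ωB97M-V/def2-TZVP, gives this step a reaction energy of -1.4 kcal/mol. At ωB97M-V/def2-TZVP the median reaction energy for this step's class would be about -15 kcal/mol in place of -10.0 kcal/mol. At ωB97M-V/def2-TZVP the median reaction energy for the 1,3-dipolar cycloaddition of a diazo compound to an alkene would be about -31 kcal/mol in place of -23.3 kcal/mol.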